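What happens to the atoms in `C[C:9](=C[N:7]=[O:1])[CH3:4]>>C/[C-:9]=C\[N+:7](=[O:1])[CH3:4]`, and what does it cost to get across the saddle point of this step? Start with the bonds that have to be made and broken: C4-N7 is the one to make, and C4-C9 is the one to break. In this step a carbon-nitrogen bond forms and a carbon-carbon bond breaks; the steps of its class, steps that start from one molecule, taken from two public data sets and computed anew, all share this pattern of bonds between the same elements. The sorting looks at the changing bonds and at which of them share an atom, at nothing beyond in the molecule; the members hold up to 10 non-hydrogen atoms. Now look at the reactant, one neutral open-chain molecule with four carbons, one nitrogen and one oxygen. C9 is an alkene carbon that carries two methyl groups, and C4 is the carbon of one of them, with three hydrogens on it. The partner of C9 in the double bond is a carbon with one hydrogen, and this carbon carries the nitroso group. N7 is bonded to that alkene carbon and double-bonded to O1, and O1 has N7 as its sole neighbour. Along the chain, C4 and N7 are separated by two atoms: C9 and the alkene carbon with its hydrogen. The step takes the methyl group of C4 off C9 and places it on N7. In the product, the new bond is C4-N7. N7 now bears the methyl group, O1 and the alkene carbon, and is drawn with a formal positive charge. C9 now bears one methyl group and is drawn with a formal negative charge. One level throughout, B3LYP-D3(BJ)/def2-SVP, geometries and harmonic frequencies included; 298.15 K, an ideal gas at 1 atm; in this class one molecule passes through the saddle point; each barrier is taken from the minimum at the reactant end of the path. From electronic to Gibbs free energy a barrier adds three changes: zero-point energy, thermal enthalpy, and entropy times minus the temperature. In electronic energy the barrier is 89.3 kcal/mol, in free energy 85.6 kcal/mol: this step's correction comes to -3.7 kcal/mol. Taken alone the entropy term amounts to -0.7 kcal/mol; with one molecule, translation is kept and rotation nearly so, and what changes is vibration. Four in five of 250 counted steps of the class show a correction from -3.3 kcal/mol to -1.3 kcal/mol, median -2.0 kcal/mol; this step's correction lies under that range. With 2.0 kcal/mol taken off, the electronic barrier met the barrier in free energy within 1.3 kcal/mol in at least four of five counted steps; the same serves for a further step of the class. Here: 89.3 kcal/mol less 2.0 kcal/mol leaves 87.3 kcal/mol, against 85.6 kcal/mol computed: 1.7 kcal/mol apart, outside the margin.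

How often such an estimate holds was counted on some computed cases of the class; for further cases it may hold less often.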